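In `CCOC(=O)[C:8]1=[CH:3][CH:5]=[CH:9][C@@:1]1(C)[C:4](=O)OC>>CCOC(=O)[C:8]1=[C:1](C)[C@H:9]([C:4](=O)OC)[CH:5]=[CH:3]1`, C4-C9 forms. C4-C1 breaks in the same step. As drawn, from left to right, this step is a [1,5]-sigmatropic shift of an acyl group around a cyclopentadiene ring.

The reactant has a ring of five carbon atoms, running C1, C8, C3, C5, C9 and closed by the bond from C9 back to C1. As drawn, the ring holds two double bonds, C3-C8 and C9-C5, and C1 is its one saturated atom. C1 has four carbon neighbours: C8 and C9 in the ring, the carbon of a methyl group, and C4, the carbonyl carbon of a methyl ester group. C1 is also the stereocentre of the reactant. C8 bears an ethyl ester group, and C3, C5 and C9 each bear one hydrogen. The group that shifts is the methyl ester, attached through C4, and its destination is C9, the ring neighbour of C1 that bears a hydrogen.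

The ring bonds change with it. C1-C8 rises to a double bond and C5-C3 rises to a double bond, while C9-C5 drops to a single bond and C3-C8 drops to a single bond. In the product, C9 is the saturated ring atom and the stereocentre, bearing its hydrogen and the methyl ester group through the new C4-C9 bond. C1 now bears the methyl group alone, beside its double bond to C8, which keeps the ethyl ester group.

Barriers from the reactant at its lowest located minimum, in electronic energy, in the gas phase, on geometries optimised at B3LYP-D3(BJ)/def2-SVP. +1.2 kcal/mol: by so much this step's barrier moves from B3LYP/def2-SVP, 28.3 kcal/mol, to B3LYP-D3(BJ)/def2-SVP, 29.5 kcal/mol. That move has a median of +0.4 kcal/mol in its class (136 steps computed alike) and runs from -0.3 kcal/mol to +1.2 kcal/mol in eight of ten: this step lies at the upper edge of that span. A small median move, +0.4 kcal/mol: what counts on a next step of this class computed alike is the allowance, 0.8 kcal/mol around the barrier at B3LYP/def2-SVP with the median added: it held in eight of ten or more of these steps. On this step itself 28.3 kcal/mol with the median added gives 28.7 kcal/mol, 0.8 kcal/mol from the 29.5 kcal/mol at B3LYP-D3(BJ)/def2-SVP: within that allowance; with nothing added the two barriers lie 1.2 kcal/mol apart; this step is itself among the 136 steps counted.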